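In `C[CH2:3][CH2:7][CH:8](C)[CH3:9]` the reacting atoms form a chain of four carbons capped at each end by a hydrogen. C3 is a methylene carbon that bears a methyl group and the hydrogen H3. C7 is the methylene next to it. C8 is a tertiary carbon with a methyl branch, and C9 is a second methyl group on C8, one of whose hydrogens is H9. The whole change is written `C[CH2:3][CH2:7][CH:8](C)[CH3:9]>>C[CH:3]=[CH2:7].C[CH:8]=[CH2:9].[H][H]`. As drawn, C3-H3 breaks, C9-H9 breaks and C7-C8 breaks, while H3-H9 forms. C3-C7 rises to a double bond, and C8-C9 rises to a double bond. The products are two molecules of `C=CC` and one of `[H][H]`, and the reacting atoms close a ring of six atoms at the transition state.

What would one expect from these structures alone? The forecaster reasoned that three sigma bonds are given up for one sigma bond and two pi bonds, and it reasoned that the pi bonds are the weaker currency. It expected the hydrogens to pass through a region where they would be held strongly neither by carbon nor by each other. The forecaster judged that the six-membered array would ease this only in part, and it thought that the methyl groups on C3 and C8 would help little. On that account a very high barrier was expected. The forecaster argued that a reaction paying so much for its products should have a transition state that looks like them. On the sequence, the forecaster thought that the secondary carbon C3 would release its hydrogen more willingly than the primary C9, so it expected C3-H3 to loosen before H3-H9 could form. It pictured the carbon-carbon cleavage as finishing at the end, so that the path would have a hydrogen-transfer phase and then a fragmentation phase over one saddle.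

Two conventions are needed to follow the path: the level is B3LYP-D3(BJ)/def2-SVP in the gas phase and the energies are given in electronic energy, unless something else is named; a barrier is counted from the minimum at the reactant end of the path. Further, the bond orders are of Wiberg's kind, in the IAO basis.

The place to look on the reactant side of the stretch is the distance between the two hydrogens, set against the central carbon-carbon distance: at 24% of the stretch of the path in which the bonds change the electronic energy at B3LYP-D3(BJ)/def2-SVP in the gas phase is 59.1 kcal/mol above the minimum at the reactant end of the path, with H3-H9 at 1.48 Å (bond order 0.04), C3-H3 at 1.12 Å (0.87), C7-C8 at 2.27 Å (0.81), C9-H9 at 1.12 Å (0.89).

How high is the top of the path? The calculation gives a barrier of 90.9 kcal/mol in electronic energy above the minimum at the reactant end of the path at B3LYP-D3(BJ)/def2-SVP in the gas phase. With the geometry kept, the calculation gives a barrier of 98.3 kcal/mol in electronic energy above the minimum at the reactant end of the path at ωB97M-V/def2-TZVP//B3LYP-D3(BJ)/def2-SVP in the gas phase. On the height, the blind forecast of 90.0 kcal/mol for the barrier in electronic energy above the minimum at the reactant end of the path at B3LYP-D3(BJ)/def2-SVP in the gas phase came out 0.9 kcal/mol too low, which counts as a hit. On where the saddle stands, the blind forecast that the transition state would be late holds: judged by how far the bond changes have come, the transition state is late.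

Beyond the top, the question is what remains of the three old bonds once the hydrogen molecule is in place. The calculation shows that at 99% of the stretch of the path in which the bonds change the electronic energy at B3LYP-D3(BJ)/def2-SVP in the gas phase is 77.7 kcal/mol above the minimum at the reactant end of the path, with H3-H9 at 0.75 Å (bond order 0.93), C3-H3 at 2.06 Å (0.04), C7-C8 at 2.57 Å (0.06), C9-H9 at 2.01 Å (0.04).

There remains the question of how the changes are distributed along the path. For the two carbon-hydrogen bonds the calculation finds that along the path C3-H3 and C9-H9 change together. On the sequence the forecaster proposed, the blind forecast that C3-H3 would change before H3-H9 along the path stays open: the calculation does not settle it. On the number of phases, the forecast that the path would run in two stages does not hold: along the path the bonds change in one stage.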